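`C[N+:8](=[CH2:3])[C-:9](C(F)(F)F)[C:6](C1CCCC1)=[O:7]`

The one bond to be made is C3-O7, closing the left-hand structure onto itself: `C[N+:8](=[CH2:3])[C-:9](C(F)(F)F)[C:6](C1CCCC1)=[O:7]>>C[N:8]1[CH2:3][O:7][C:6](C2CCCC2)=[C:9]1C(F)(F)F`. The step drawn here, read from left to right, is a ring closure of an acyl azomethine ylide to a 4-oxazoline. On the left, N8 is drawn with a plus sign, a methyl group and a double bond to the methylene carbon C3. C9 is drawn with a minus sign and holds the trifluoromethyl group and C6. C6 in turn holds the cyclopentyl ring and a double bond to O7. On the right, the methyl group stays on N8, the trifluoromethyl group stays on C9 and the cyclopentyl ring stays on C6. The new ring has five members, one nitrogen and one oxygen among them. C3 ends up between N8 and O7 and keeps its two hydrogens. No bond is drawn as broken. In the drawing, N8-C3 drops to a single bond, C6-O7 drops to a single bond and C9-C6 rises to a double bond. The structure on the right carries neither sign.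

A chemist planning this closure wants to know about the top of the climb and where it lies on the way from left to right. For the numbers, the level is B3LYP-D3(BJ)/def2-SVP in the gas phase, the energies are given in electronic energy and a barrier is counted from the minimum at the reactant end of the path, unless something else is named. By bond order is meant the Wiberg bond order in the IAO basis, by charge the IAO charge. The path has a single stage.

The atoms to look at on this path are C3 and O7: at 3% of the stretch of the path in which the bonds change, the electronic energy at B3LYP-D3(BJ)/def2-SVP in the gas phase is 2.2 kcal/mol above the minimum at the reactant end of the path, with C3-O7 at 2.42 Å (bond order 0.15).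

Where does the transition state lie? The transition state is reached at 47% of the stretch of the path in which the bonds change. How high is that top? The calculation gives a barrier of 4.1 kcal/mol in electronic energy above the minimum at the reactant end of the path at B3LYP-D3(BJ)/def2-SVP in the gas phase. A second calculation gives a barrier of 1.7 kcal/mol in electronic energy above the minimum at the reactant end of the path at ωB97M-V/def2-TZVP//B3LYP-D3(BJ)/def2-SVP in the gas phase. How far has the bond change come at the transition state? Judged by how far the bond change has come at the transition state, 32% (under 40% early, over 60% late), the transition state is early; the per cent of the stretch says where it lies on the way, which is another measure.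

Where along the stretch does C3-O7 get to the middle of its change? C3-O7 reaches half of its change at 62% of the stretch of the path in which the bonds change.

Look again at C3-O7: at 74% of the stretch of the path in which the bonds change, the electronic energy at B3LYP-D3(BJ)/def2-SVP in the gas phase is 0.8 kcal/mol above the minimum at the reactant end of the path, with C3-O7 at 1.76 Å (bond order 0.63). The path goes on beyond the point at 74% of that stretch: the energy there is still 11.4 kcal/mol above the minimum at the product end of the path. For the whole step the calculation finds a -10.6 kcal/mol reaction energy in electronic energy between the minima at the two ends of the path at B3LYP-D3(BJ)/def2-SVP in the gas phase. On the same geometries the more reliable ωB97M-V/def2-TZVP gives this step a reaction energy of -17.7 kcal/mol.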